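In `C[CH:4]=[N+:2]=[N-:8].COC(=O)[C:9]#[N:3]>>COC(=O)[C:9]1=[N:3][N:8]=[N:2][C@@H:4]1C`, C4 of the diazo compound `C[CH:4]=[N+:2]=[N-:8]` carries one hydrogen and a methyl group. Its neighbour N2 is the central atom of the diazo unit and bears a formal positive charge, and the terminal N8 bears a formal negative charge. In the nitrile `COC(=O)[C:9]#[N:3]`, C9 carries the methyl ester group, attached through the carbonyl carbon, and N3 at the other end of the triple bond carries no substituent. The step drawn here, read from left to right, is a 1,3-dipolar cycloaddition of a diazo compound to a nitrile. The diazo compound contributes the chain of three atoms C4, N2 and N8, and the nitrile contributes its two atoms C9 and N3. The two ends of the chain are the atoms that meet the nitrile. As drawn, the carbon end of the chain attaches to the ester-bearing carbon, and the terminal nitrogen attaches to the nitrile nitrogen. Two bonds form: C4-C9 and N8-N3. C4-N2 drops to a single bond. C9-N3 drops from a triple bond to a double bond. N2-N8 is drawn as a double bond on both sides of the arrow. New in `COC(=O)[C:9]1=[N:3][N:8]=[N:2][C@@H:4]1C` is a ring through C4, N2, N8, N3 and C9, and the formal charges of the diazo unit are gone. C4 now bears hydrogen, the methyl group, N2 and C9, and it is a stereocentre, drawn as a single configuration. C9 now bears the ester group, C4 and the double bond to N3. On geometries from B3LYP-D3(BJ)/def2-SVP throughout: electronic energies in the gas phase, with barriers from the separated molecules. +2.9 kcal/mol: by so much this step's barrier moves from B3LYP-D3(BJ)/def2-SVP, 7.3 kcal/mol, to ωB97M-V/def2-TZVP, 10.2 kcal/mol. Over 47 steps of the class, computed alike, that change has a median of +3.5 kcal/mol; its middle eight tenths run from +2.8 kcal/mol to +7.6 kcal/mol: this step lies inside that span. Add the class's median to a barrier at B3LYP-D3(BJ)/def2-SVP: in eight of ten or more of these steps the sum lay within 4.1 kcal/mol of the barrier at ωB97M-V/def2-TZVP; on a next step of the class allow for as much. For this step the sum is 10.8 kcal/mol and the barrier at ωB97M-V/def2-TZVP 10.2 kcal/mol: 0.6 kcal/mol apart, within the allowance; taken as it is, the barrier at B3LYP-D3(BJ)/def2-SVP misses that at ωB97M-V/def2-TZVP by 2.9 kcal/mol; this step is itself among the 47 steps counted.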